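`Cl[C:5]#[N+:9][N-:8]c1ccccc1.COC(OC)[C:2]#[CH:1]`

The one change between the two reactions is the group on C2 of the alkyne: a dimethoxymethyl group in `C#CC(OC)OC`, a 4-pyridyl group in `C#Cc1ccncc1`. The partner, `Cl[C:5]#[N+:9][N-:8]c1ccccc1`, is the same in both. For the dimethoxymethyl member the reaction is drawn as `Cl[C:5]#[N+:9][N-:8]c1ccccc1.COC(OC)[C:2]#[CH:1]>>COC(OC)[c:2]1[n:8](-c2ccccc2)[n:9][c:5](Cl)[cH:1]1`; the 4-pyridyl member is drawn alike, with its own group on C2. Two bonds form, C5-C1 and N8-C2, and a ring of five atoms closes, with a phenyl group on N8 and chlorine on C5. The varied group stands directly on an atom that gains a bond, whereas C1, at the other end of the alkyne, carries hydrogen.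

This leaves two questions open. How high is the barrier in each member? And how far, and how evenly, have the new bonds formed at each transition state?

Energies are given in electronic energy at ωB97M-V/def2-TZVP//B3LYP-D3(BJ)/def2-SVP in the gas phase, unless something else is named, and a barrier is counted from the separated molecules. For this change of group, going from the dimethoxymethyl member to the 4-pyridyl member lowers the barrier in electronic energy above the separated molecules at ωB97M-V/def2-TZVP//B3LYP-D3(BJ)/def2-SVP in the gas phase by 1.2 kcal/mol, from 2.9 kcal/mol to 1.7 kcal/mol.

At the transition states, the bond to ask about is N8-C2, at the carbon that bears the varied group; then C5-C1, at the other carbon of the alkyne. How far have these bonds come, and what charge sits on their four atoms? Charges are IAO charges and bond orders are Wiberg bond orders in the IAO basis, at B3LYP-D3(BJ)/def2-SVP. On these points, the two members are about the same in the mean share of their change in bond order that the two forming bonds have made, the charge on C5, the charge on N8, the charge on C1 and the charge on C2, all at the transition state.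

How evenly do the two bonds change in each member? Here the calculation finds that the synchronicity at the transition state of the dimethoxymethyl member, 0.79, is larger than that at the transition state of the 4-pyridyl member, 0.63. As for the position of the saddle point along the path, the transition state is early in both members.

The step ends at the ring products `COC(OC)c1cc(Cl)nn1-c1ccccc1` and `Clc1cc(-c2ccncc2)n(-c2ccccc2)n1`, and there the reaction energy in electronic energy between the separate, relaxed molecules of the two sides at ωB97M-V/def2-TZVP//B3LYP-D3(BJ)/def2-SVP in the gas phase for the dimethoxymethyl member, -118.6 kcal/mol, is lower than that for the 4-pyridyl member, -116.2 kcal/mol.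

A second reading of the two barriers closes the comparison: the barrier in electronic energy above the separated molecules at B3LYP-D3(BJ)/def2-SVP in the gas phase for the dimethoxymethyl member, -1.3 kcal/mol, is higher than that for the 4-pyridyl member, -3.5 kcal/mol.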